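`C[S:7][O:2][CH2:9][C:3]#[C:5]c1ncco1`

Start with who sits where on the left-hand structure. Sulfur S7 carries a methyl group and is joined to oxygen O2. O2 leads on to a plain methylene carbon, C9, which stands on the alkyne carbon C3. The other alkyne carbon, C5, bears an oxazole ring, attached through the ring carbon that lies between the ring nitrogen and the ring oxygen. That oxazole has five ring atoms, and it stays intact as drawn, riding along on C5. The reaction as drawn is `C[S:7][O:2][CH2:9][C:3]#[C:5]c1ncco1>>C[S@@:7](=[O:2])[C:5](c1ncco1)=[C:3]=[CH2:9]`.

Read along the chain from sulfur: S7, O2, C9, C3, C5. On the right-hand side the two ends of that chain are bonded to each other: C5-S7 forms. The link in the middle of the chain is gone: C9-O2 breaks. Sulfur keeps its oxygen and its methyl group. O2 now stands on S7 alone, as the oxygen of a sulfoxide, and O2-S7 rises to a double bond. C9 has parted with its oxygen and takes up a second bond to its carbon neighbour: C3-C9 rises to a double bond. C5-C3, a triple bond on the left, drops to a double bond on the right. The carbons C5, C3 and C9 thus make up an allene, with C3 in the middle and a double bond on each side of it. The methylene carbon stands at one end of the allene, and C5 at the other end holds the oxazole ring and the sulfur. S7 now carries the methyl group, O2 and C5, and the right-hand structure draws it with a set handedness. At the transition state S7, O2, C9, C3 and C5 form a ring of five atoms. How high is the pass through that ring?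

Energies are electronic, at B3LYP-D3(BJ)/def2-SVP; the barrier is counted from the minimum at the reactant end of the path; each number in a solvent rests on single points at the gas-phase geometries and is set against the gas phase; 0.5 kcal/mol or less counts as about the same. For this rearrangement the calculation finds a barrier of 18.0 kcal/mol in the gas phase. In acetonitrile the conductor-like model lowers the barrier by 0.5 kcal/mol and SMD lowers it by 0.6 kcal/mol: the first counts as about the same as in the gas phase. In toluene the conductor-like model lowers the barrier by 0.3 kcal/mol and SMD leaves it unchanged to the tenth of a kcal/mol: both count as about the same as in the gas phase. In the conductor-like model the barrier comes out about the same in acetonitrile and in toluene: 0.2 kcal/mol apart. By charge is meant the IAO charge. The labelled atoms are, as drawn, the sulfur S7, its oxygen O2, the methylene carbon C9 and the alkyne carbons C3 and C5, and at them C5-S7 forms, C9-O2 breaks, C3-C9 and O2-S7 rise to double bonds and C5-C3 drops to a double bond. At the transition state the labelled atoms bear 0.98 e more charge, signs aside, than at the reactant end of the path. Take 100 steps computed alike whose labelled atoms bear over 0.10 e more charge, signs aside, at the transition state: acetonitrile in the conductor-like model lowers the barrier in 62 of them, leaves it about the same in 21 and raises it in 17; this step is among the 21 with about the same barrier; in SMD acetonitrile lowers this step's barrier.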